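Two bonds are at stake in `COc1ccc([SiH2:1][C:9](C)=[O:4])cc1>>COc1ccc([SiH2:1][O:4][C:9]C)cc1`: Si1-O4 has to be made, and Si1-C9 has to be broken. The step drawn here, read from left to right, is a 1,2-shift of silicon from carbon to oxygen in an acylsilane.

Let us go through the reactant, `COc1ccc([SiH2:1][C:9](C)=[O:4])cc1`, as you see it drawn. Start at the methoxy group. It stands on a benzene ring, and para to that group the ring carries the silicon atom, Si1. What else does Si1 bear? It has two hydrogens and the carbonyl carbon C9, which makes four substituents in all, with carbon as its one partner on the acyl side. And what sits on C9? You find three partners there: Si1, a methyl group, and O4, held by a double bond. O4 has C9 as its one neighbour. No atom in this molecule carries a formal charge.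

Which parts of the molecule stand apart from the change? The methyl group stays on C9, the two hydrogens and the ring stay on Si1, and the methoxy group keeps its place on the ring. That leaves three reacting atoms for you to watch: Si1, C9 and O4.

Now look at the product, `C[C:9][O:4][SiH2:1]c1ccc(OC)cc1`. Si1-O4 is the new bond, Si1-C9 is lost, and C9-O4 drops to a single bond. What does each reacting atom bear now? O4 bridges Si1 and C9, Si1 still has four substituents, and C9 is a neutral carbene carbon with two partners, O4 and the methyl group.

On geometries from B3LYP-D3(BJ)/def2-SVP throughout: electronic energies in the gas phase, with barriers from the reactant at its lowest located minimum. -7.5 kcal/mol: by so much this step's barrier moves from B3LYP-D3(BJ)/def2-SVP, 35.0 kcal/mol, to ωB97M-V/def2-TZVP, 27.5 kcal/mol. Among the 43 steps of its class computed alike the median move is -7.1 kcal/mol; between -7.8 kcal/mol and -6.7 kcal/mol lie eight of ten: this step lies inside that span. The barrier at B3LYP-D3(BJ)/def2-SVP with the class's median added came within 0.7 kcal/mol of the barrier at ωB97M-V/def2-TZVP in eight of ten or more of these steps: allow for as much on a next step of the class. For this step too the sum came within the allowance: 27.9 kcal/mol, 0.4 kcal/mol from its barrier at ωB97M-V/def2-TZVP; with nothing added the two barriers lie 7.5 kcal/mol apart; this step is itself among the 43 steps counted.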